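`CC(=O)O[C:8](=[CH2:6])[CH2:9][Se@@:2](C)=[O:5]`

Five atoms make up the ring in which the bonds change at the saddle point: C6, C8, C9, Se2 and O5. The reaction as drawn is `CC(=O)O[C:8](=[CH2:6])[CH2:9][Se@@:2](C)=[O:5]>>CC(=O)O[C:8]([CH2:6][O:5][Se:2]C)=[CH2:9]`. The step drawn here, read from left to right, is a [2,3]-sigmatropic rearrangement of an allylic sulfoxide or selenoxide (the Mislow-Evans type).

Take the starting material as it is drawn. Its backbone is a chain of three carbons, C6, C8 and C9. C6 is a methylene end, joined to C8 by a double bond. C8 is the middle carbon; it carries no hydrogen, and its third substituent is the acetoxy group, attached through the single-bonded oxygen of the ester. C9 is a methylene joined to C8 by a single bond, and it is the carbon that holds the selenium. Se2 carries three groups as drawn: C9, a methyl group and O5, with O5 drawn double-bonded to selenium. The drawing marks Se2 as a stereocentre.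

Five bonds change. The new bond is C6-O5, which forms between the methylene end and the oxygen on selenium. C9-Se2 breaks, and it is the one bond lost outright. C8-C9 rises to a double bond. C6-C8 drops to a single bond. Se2-O5 drops to a single bond, and the link between those two atoms stays in place. The acetoxy group and the methyl group on selenium keep their bonds on both sides of the arrow.

The product carries something new at C6: that carbon now bears O5, which in turn bears Se2 and its methyl group, while C9 has become the methylene end of the double bond on C8. Selenium there holds two single bonds, and its stereocentre mark is gone from the drawing.

In this class one molecule passes through the saddle point; level, geometries and harmonic frequencies: B3LYP-D3(BJ)/def2-SVP, gas phase; both barriers count from the reactant at its lowest located minimum. Added here is the change in zero-point energy, the energy that a molecule's vibrations keep even at absolute zero. 11.7 kcal/mol in electronic energy, 11.0 kcal/mol with zero-point energy: a correction of -0.7 kcal/mol. Four in five of 114 counted reactions of the class show a correction from -1.0 kcal/mol to -0.5 kcal/mol, median -0.7 kcal/mol. For a further reaction of the class: its electronic barrier less 0.7 kcal/mol, margin 0.3 kcal/mol: enough in at least four of five counted reactions. Here: 11.7 kcal/mol less 0.7 kcal/mol leaves 11.0 kcal/mol, against 11.0 kcal/mol computed: 0.0 kcal/mol apart, inside the margin. B3LYP-D3(BJ)/def2-SVP puts this step's electronic barrier too low: on the same geometries ωB97M-V/def2-TZVP gives 20.4 kcal/mol.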